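Two groups stand beside the reacting atoms in `COC(=O)c1ccc([C:3]#[N+:6][N-:7][C:1](C)=[CH2:2])cc1>>COC(=O)c1ccc([C:3]2=[N:6][N:7]=[C:1](C)[CH2:2]2)cc1`: C3 bears a benzene ring with an ester group para to it, and C1 bears a methyl group next to its double bond to the methylene carbon C2. The step drawn here, read from left to right, is a 1,5-electrocyclisation of an N-vinyl nitrile imine.

The reactant is an open chain of five atoms running from C3 to C2. C3 is triply bonded to N6, which has a formal positive charge. N6 is singly bonded to N7, which has a formal negative charge. N7 is singly bonded to C1, and C1 is doubly bonded to C2. The two ends of the chain, C3 and C2, share no bond in the reactant. The product has a five-membered ring of three carbons and two adjacent nitrogens, and neither nitrogen has a formal charge. The one new bond is C3-C2, which closes that ring. No bond of the chain is lost as drawn; what differs is the drawn order of three of its bonds. C3-N6, a triple bond in the reactant, is a double bond in the product. C1-C2 drops to a single bond, and N7-C1 rises to a double bond. In the product the methylene carbon C2 stands between C3 and C1, the two ring carbons that bear the benzene ring and the methyl group.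

Reaction energies are differences between the reactant and the product, each at its lowest located minimum; the energies are electronic, in the gas phase; the two levels differ in how the energy is computed, not in the structures: the geometries are those of B3LYP-D3(BJ)/def2-SVP. For this step the calculation gives a reaction energy of -45.4 kcal/mol at M06-2X/def2-TZVP and of -51.9 kcal/mol at ωB97M-V/def2-TZVP, a shift of -6.5 kcal/mol. Among the 133 steps counted for this class, the shift has a median of -5.8 kcal/mol, eight of ten from -6.5 kcal/mol to -5.1 kcal/mol; among those counted, this step lies at the lower end of that span. As to a further step of the class, the class's rule gives that step's reaction energy at ωB97M-V/def2-TZVP as the one at M06-2X/def2-TZVP less 5.8 kcal/mol; 0.7 kcal/mol is the margin, as far as that span reaches from the median; it is the shift's spread that the margin measures: how near either level comes to the true value is another matter. Applied to this step, the rule turns -45.4 kcal/mol into -51.2 kcal/mol (less 5.8 kcal/mol), where ωB97M-V/def2-TZVP gives -51.9 kcal/mol; the difference, 0.7 kcal/mol, is inside the margin.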